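How high is the barrier of the step `[CH3:9][OH:7].COC(C/[CH:4]=[N:8]/C)OC>>[CH2:9]=[O:7].COC(C[CH2:4][NH:8]C)OC`, how far does it differ between two kinds of calculation on one set of geometries, and what allowance does a next step of its class need? The reacting carbon of methanol, `[CH3:9][OH:7]`, is C9: it bears three hydrogens, one of them H9, and is joined to O7, the hydroxyl oxygen, which bears H7. The other reactant, `COC(C/[CH:4]=[N:8]/C)OC`, is an imine with a double bond between C4 and N8. C4 bears one hydrogen and a methylene group, and that methylene group is joined to a carbon with one hydrogen and two methoxy groups. N8 bears a methyl group. Neither reactant holds a ring or a formal charge. As drawn, from left to right, this step is an uncatalysed transfer of two hydrogens from an alcohol to an imine. The two hydrogens are H9, on carbon, and H7, on oxygen; H9 ends on the carbon of the imine and H7 on its nitrogen. Two bonds break, two form and two change their order. On the methanol side, H9-C9 breaks, O7-H7 breaks and C9-O7 rises to a double bond. These changes give formaldehyde, `[CH2:9]=[O:7]`, in which C9 keeps its two remaining hydrogens and O7 bears none. On the imine side, H9-C4 forms, H7-N8 forms and C4-N8 drops to a single bond. That gives the amine `C[NH:8][CH2:4]CC(OC)OC`: C4 now bears two hydrogens, and N8 bears the former H7 as well as its methyl group. Gas phase, electronic energies, barriers from the separated molecules; the geometries come from B3LYP-D3(BJ)/def2-SVP. Between B3LYP/def2-SVP and B3LYP-D3(BJ)/def2-SVP this step's barrier moves by -5.7 kcal/mol: from 24.3 kcal/mol to 18.6 kcal/mol. That move has a median of -6.7 kcal/mol in its class (62 steps computed alike) and runs from -8.2 kcal/mol to -5.8 kcal/mol in eight of ten: this step lies over the upper end of that span. For a next step of this class computed alike: add the class's median to the barrier at B3LYP/def2-SVP and allow for 1.5 kcal/mol: in eight of ten or more of these steps the sum lay that near the barrier at B3LYP-D3(BJ)/def2-SVP. For this step the sum is 17.6 kcal/mol and the barrier at B3LYP-D3(BJ)/def2-SVP 18.6 kcal/mol: 1.0 kcal/mol apart, within the allowance; the allowance is the longer of the span's two sides, so a step beyond the span's nearer end can still lie within the allowance; with nothing added the two barriers lie 5.7 kcal/mol apart; this step is one of the 62 steps counted. This step's barrier is better taken from ωB97M-V/def2-TZVP, which on the same geometries gives 29.2 kcal/mol.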